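What comes apart in this tetrazole, and how high is the barrier for it?

Begin with the groups on the drawing, `C[n:6]1[n:5][n:9][c:7](-c2cc(F)cc(F)c2)[n:8]1>>C[N-:6][N+:8]#[C:7]c1cc(F)cc(F)c1.[N:5]#[N:9]`: a methyl group sits on N6, and a phenyl ring with fluorine atoms at both meta positions sits on C7. The step drawn here, read from left to right, is a loss of dinitrogen from a 2-substituted tetrazole to a nitrile imine.

The reactant has a five-membered ring of four nitrogen atoms and one carbon atom, in the order N6, N5, N9, C7, N8. N8 stands between the two substituted atoms. Two bonds break: C7-N9 and N6-N5. N5 and N9 leave the ring as one unit, and this pair is the dinitrogen product, with N5-N9 drawn as a triple bond. In the other product, N6 carries the methyl group and a formal negative charge, N8 carries a formal positive charge, and C7-N8 is drawn as a triple bond, with the fluorinated phenyl ring on C7.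

The barriers told here are electronic energies, all at B3LYP-D3(BJ)/def2-SVP; every barrier is taken from the reactant at its lowest located minimum; nothing was optimised in a solvent model: the gas-phase geometries are kept, and the energy in such a model is computed on them as they are. For this step a barrier of 44.6 kcal/mol in the gas phase stands beside one of 46.4 kcal/mol in a conductor-like polarizable continuum model of toluene; the shift with the change of medium is +1.8 kcal/mol. Among the steps counted for the class, 274 in all, the barrier shifts by a median of +1.7 kcal/mol, in eight of ten steps by +0.6 kcal/mol to +2.0 kcal/mol; this step, itself counted, lies within that span. As for a further step of this class, the class's rule gives that step's barrier in the conductor-like model of toluene as the one in the gas phase plus 1.7 kcal/mol; the margin that goes with the estimate is 1.1 kcal/mol (so far does the span reach from its median); the margin is as wide as the shift scatters in the class and says nothing of a model's accuracy; with 1.1 kcal/mol of margin on 1.7 kcal/mol, eight cases of ten share the sign of the shift, while its size runs from +0.6 kcal/mol to +2.0 kcal/mol. On the present step 44.6 kcal/mol plus 1.7 kcal/mol comes out at 46.3 kcal/mol; computed in the conductor-like model of toluene, the barrier is 46.4 kcal/mol; the two lie 0.1 kcal/mol apart, inside the margin; without the 1.7 kcal/mol of the rule the gap is 1.8 kcal/mol.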